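Here is a fork for you: the same two starting molecules, `c1ccc([N+:6](=[CH2:1])[O-:2])cc1` and `C[C:9]#[C:3]c1ccco1`, and two ways of joining them into a ring. What differs is which end meets which carbon. Start with the nitrone. C1 is a methylene end, double-bonded to N6. N6 bears the phenyl ring and a formal plus charge, and O2, bonded to N6, bears the formal minus charge. So the chain of C1, N6 and O2 offers two ends, C1 and O2. Now the alkyne. C9 carries the methyl group, C3 carries the furan ring, and a triple bond joins them. Do you see the choice? Each end of the chain needs a partner, and either alkyne carbon can take either end.

Path 1 runs like this: `c1ccc([N+:6](=[CH2:1])[O-:2])cc1.C[C:9]#[C:3]c1ccco1>>C[C:9]1=[C:3](c2ccco2)[O:2][N:6](c2ccccc2)[CH2:1]1`. C1-C9 forms and O2-C3 forms. In the product, `CC1=C(c2ccco2)ON(c2ccccc2)C1`, the oxygen is bonded to the carbon with the furan ring, and the methylene carbon to the carbon with the methyl group. Path 2 swaps the partners: `c1ccc([N+:6](=[CH2:1])[O-:2])cc1.C[C:9]#[C:3]c1ccco1>>C[C:9]1=[C:3](c2ccco2)[CH2:1][N:6](c2ccccc2)[O:2]1`. Here C1-C3 forms and O2-C9 forms, and the product, `C[C:9]1=[C:3](c2ccco2)[CH2:1][N:6](c2ccccc2)[O:2]1`, has the oxygen bonded to the carbon with the methyl group. Both products hold a ring of five atoms: C1, N6, O2, C3 and C9. On either path C1-N6 drops to a single bond, and the triple bond between C3 and C9 ends up as a double bond in the ring.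

That leaves three things open. How far have the new bonds come at each transition state? How high is each barrier? And in what do the two transition states differ?

In the calculation, each path passes through a transition state in which the reacting atoms form a ring of five atoms. To talk about progress you need a yardstick. By bond order is meant the Wiberg bond order in the IAO basis, at B3LYP-D3(BJ)/def2-SVP. Take path 1 and look at its two new bonds at the transition state. C1-C9 has covered 35% of the way to its product bond order at the transition state of path 1, and O2-C3 has covered 20% of the way to its product bond order. Then do the same for path 2 and its own pair of new bonds. C1-C3 has covered 30% of the way to its product bond order at the transition state of path 2, and O2-C9 has covered 25% of the way to its product bond order.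

Now the question of height. What follows is electronic energy at ωB97M-V/def2-TZVP on geometries from B3LYP-D3(BJ)/def2-SVP in the gas phase, with each barrier counted from the separated molecules, wherever nothing else is named. What do the two barriers come to? Going from path 2 to path 1 raises the barrier in electronic energy above the separated molecules at ωB97M-V/def2-TZVP//B3LYP-D3(BJ)/def2-SVP in the gas phase by 3.3 kcal/mol, from 8.3 kcal/mol to 11.6 kcal/mol. Where does that leave the fork? Path 2 is favoured over path 1, of the paths computed.

Next, set the two transition states side by side, one question at a time. How much of the bond change has been made overall on each? The mean share of their change in bond order that the two forming bonds have made at the transition state of path 2, 28%, and that at the transition state of path 1, 28%, are about the same. How evenly is that change shared between the two new bonds? The synchronicity at the transition state of path 1, 0.74, is smaller than that at the transition state of path 2, 0.91. Look closer at path 2 alone, and you find that C1-C3 and O2-C9 are about equally far along at the transition state of path 2. And where on the road from the starting molecules to the rings do these saddle points stand? The transition state is early in both paths. Now turn from the saddle points to the rings themselves. What does each product come to, measured against its starting molecules? The reaction energy in electronic energy between the separate, relaxed molecules of the two sides at ωB97M-V/def2-TZVP//B3LYP-D3(BJ)/def2-SVP in the gas phase on path 2, -56.2 kcal/mol, is lower than that on path 1, -52.1 kcal/mol. One final pair of numbers, for you to set beside the gap you already have: the barrier in electronic energy above the separated molecules at B3LYP-D3(BJ)/def2-SVP in the gas phase on path 2, 3.3 kcal/mol, is lower than that on path 1, 5.6 kcal/mol.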